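`O=C1CC[N+:2](=[CH2:6])[N-:9]1.FC(F)(F)[C:5]#[CH:7]>>O=C1CC[N:2]2[CH2:6][C:5](C(F)(F)F)=[CH:7][N:9]12`

`O=C1CC[N+:2](=[CH2:6])[N-:9]1.Br[C:5]#[CH:7]>>O=C1CC[N:2]2[CH2:6][C:5](Br)=[CH:7][N:9]12`

One class holds both reactions shown: taken from left to right as drawn, either one is a 1,3-dipolar cycloaddition of an azomethine imine to an alkyne.

The trifluoromethyl member and the bromo member start from the same azomethine imine, `O=C1CC[N+:2](=[CH2:6])[N-:9]1`: a five-membered ring with a carbonyl group, two methylene groups and the adjacent nitrogen atoms N2 and N9. N2 carries the positive formal charge and a double bond to the exocyclic methylene carbon C6; N9 carries the negative formal charge. The other molecule on the left-hand side is a terminal alkyne with the triple bond C5-C7 and a hydrogen on C7: `FC(F)(F)[C:5]#[CH:7]` in the trifluoromethyl member, `Br[C:5]#[CH:7]` in the bromo member. The right-hand side is one neutral bicycle, `O=C1CC[N:2]2[CH2:6][C:5](C(F)(F)F)=[CH:7][N:9]12` in the trifluoromethyl member and `O=C1CC[N:2]2[CH2:6][C:5](Br)=[CH:7][N:9]12` in the bromo member. It has two new bonds, C6-C5 and N9-C7, which close a new five-membered ring of N2, C6, C5, C7 and N9; this ring shares N2 and N9 with the original ring. No bond breaks. C6-N2 drops to a single bond, C5-C7 drops to a double bond, and the formal charges are gone. The one group that is changed is the substituent on C5, trifluoromethyl in one member and bromo in the other. On each side it sits directly on C5, an atom whose bonds change: an alkyne carbon on the left, a ring carbon on the right.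

The reaction energies compared are electronic ones, for the gas phase; a reaction energy is, for both members, the difference between the separate, relaxed molecules of the two sides, left-hand side subtracted from right-hand side; lower means further towards the negative; at 1.0 kcal/mol or less apart, two reaction energies are too close to call; the same structures, those optimised at B3LYP-D3(BJ)/def2-SVP, are used at both levels.

The reaction energies at B3LYP/def2-SVP are -62.5 kcal/mol (the trifluoromethyl member) and -59.5 kcal/mol (the bromo member); the trifluoromethyl member's reaction energy is the lower of the two, by 3.0 kcal/mol.

At B3LYP-D3(BJ)/def2-SVP the reaction energy of the trifluoromethyl member is -68.7 kcal/mol and that of the bromo member -65.8 kcal/mol; the trifluoromethyl member's reaction energy is the lower of the two, by 2.9 kcal/mol.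

The difference, the bromo member's reaction energy less the trifluoromethyl member's, is itself a reaction energy: that of a formal exchange, the bromo member's reaction run forwards and the trifluoromethyl member's run backwards.

On going from B3LYP/def2-SVP to B3LYP-D3(BJ)/def2-SVP the reaction energy of the trifluoromethyl member shifts by -6.2 kcal/mol, the one of the bromo member by -6.3 kcal/mol; the difference reads +3.0 kcal/mol at B3LYP/def2-SVP and +2.9 kcal/mol at B3LYP-D3(BJ)/def2-SVP and so changes by 0.1 kcal/mol.

For 263 counted pairs from 257 reactions of the class, a pair's difference changes by a median of 0.6 kcal/mol, against 7.6 kcal/mol for a reaction energy alone, both as sizes; in eight pairs out of ten the change is 0.9 kcal/mol or less; of 214 pairs with a lower member at B3LYP/def2-SVP, that member is still the lower at B3LYP-D3(BJ)/def2-SVP in 193, the other one in none, and the call is too close in 21; this pair was itself counted for the class.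

If a further pair from the class is to be judged, the difference at B3LYP-D3(BJ)/def2-SVP can be put equal to the one at B3LYP/def2-SVP, a rule that is off by 0.9 kcal/mol or less eight times out of ten; of the 214 ranked pairs the ranking survives in 193; single reaction energies are shifted at least twice as much, 7.6 kcal/mol against 0.6 kcal/mol in the median; agreement between the two settings is counted; the accuracy of either level is a separate matter.

This pair: a change of 0.1 kcal/mol in the difference, within the 0.9 kcal/mol that covers eight pairs in ten; the trifluoromethyl member stays the lower member, at B3LYP/def2-SVP and at B3LYP-D3(BJ)/def2-SVP.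

How often such an estimate holds was counted on some computed cases of the class; for further cases it may hold less often.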